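`N#CC[C@@H:2]1[CH:4]=[CH:1][CH2:5][O:8][S@:6]1=O`

C2-S6 and C5-O8 are the bonds to watch in `N#CC[C@@H:2]1[CH:4]=[CH:1][CH2:5][O:8][S@:6]1=O>>N#CC/[CH:2]=[CH:4]\[CH:1]=[CH2:5].O=[S:6]=[O:8]`: both break, and the new bonding lies in double bonds between atoms already joined.

The step drawn here, read from left to right, is a retro-hetero-Diels-Alder loss of sulfur dioxide from a sultine to a diene.

The reactant `N#CC[C@@H:2]1[CH:4]=[CH:1][CH2:5][O:8][S@:6]1=O` is a six-membered ring of C2, C4, C1, C5, O8 and S6, with a double bond drawn between C4 and C1. C2 is bonded to S6 and carries one hydrogen and a cyanomethyl group. C5 is a methylene carbon bonded to O8. S6 is bonded to C2 and O8 and bears a further oxygen outside the ring. C2 and S6 are both drawn as stereocentres.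

Two separate molecules stand on the product side. One is the open-chain diene `[CH2:5]=[CH:1]/[CH:4]=[CH:2]\CC#N`, which holds C2, C4, C1 and C5 in sequence: C2-C4 rises to a double bond, C1-C5 rises to a double bond, and C4-C1 drops to a single bond. The C2-C4 double bond is drawn cis, with the cyanomethyl group on C2 and the vinyl group on C4 on the same side. The other molecule is sulfur dioxide, `O=[S:6]=[O:8]`, in which O8-S6 rises to a double bond.

The comparison is of electronic energies in the gas phase; a reaction energy is the difference between the separate, relaxed molecules of the two sides; only the level of the energy changes: the geometries are those of B3LYP-D3(BJ)/def2-SVP. The reaction energy of this step is 15.3 kcal/mol at B3LYP-D3(BJ)/def2-SVP, 9.0 kcal/mol at ωB97M-V/def2-TZVP; that is a shift of -6.3 kcal/mol. Over 326 counted steps of this class, the median shift is -5.8 kcal/mol, with eight of ten between -6.9 kcal/mol and -4.1 kcal/mol; among those counted, this step lies inside that span. With a further step of this class in hand, take 5.8 kcal/mol off its reaction energy at B3LYP-D3(BJ)/def2-SVP to estimate the one at ωB97M-V/def2-TZVP, usually to within 1.7 kcal/mol, as far as that span reaches from the median; it is the shift's spread that the margin measures: how near either level comes to the true value is another matter. On this step: 15.3 kcal/mol less 5.8 kcal/mol gives 9.5 kcal/mol, where ωB97M-V/def2-TZVP gives 9.0 kcal/mol, a gap of 0.5 kcal/mol, inside the margin.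

How often such an estimate holds was counted on some computed cases of the class; for further cases it may hold less often.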